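How high is the barrier of this step, and what does its transition state look like: `C[c:5]1[n:3][n:4][n:7](-c2ccc(-c3cccc(F)c3)cc2)[n:2]1>>C[C:5]#[N+:2][N-:7]c1ccc(-c2cccc(F)c2)cc1.[N:3]#[N:4]`?

The forecaster thought of the reactant as a stable ring and of the nitrile imine as a high-energy species. Let us start where that thought started, with the drawing. The ring in `C[c:5]1[n:3][n:4][n:7](-c2ccc(-c3cccc(F)c3)cc2)[n:2]1` has five atoms, in the order C5, N3, N4, N7, N2. C5 carries the methyl group and N7 carries the biaryl group, whose outer ring bears the fluorine. The bonds C5-N3 and N7-N4 break. N3 and N4 leave as `N#N`, and C5, N2 and N7 remain in `C[C:5]#[N+:2][N-:7]c1ccc(-c2cccc(F)c2)cc1`, which is drawn with a triple bond between C5 and N2 and a negative formal charge on N7.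

As drawn, from left to right, this step is a loss of dinitrogen from a 2,5-disubstituted tetrazole to a nitrile imine.

The forecaster reasoned that the strong triple bond forming in the leaving dinitrogen would be what kept the step within reach. It expected the biaryl group to lower the barrier slightly by spreading the negative charge developing on N7, and it thought the methyl group and the fluorine would do almost nothing. The forecaster judged the height of the barrier from these considerations and named a figure for it.

The forecaster then turned to the two breaking bonds. The forecaster reasoned that C5-N3 would be the weaker of the two to retain, since C5 would take on triple-bond character with N2 as it departed. It expected C5-N3 to be the more stretched at the saddle point, and it expected N7-N4 to lag slightly. It reasoned that both bonds would lie beyond bonding distance yet short of separated fragments, and it pictured a central transition state.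

Now let us go through the calculation, one question at a time, starting at the saddle point. The calculation locates it with a single imaginary frequency of 439i cm-1. C5-N3 makes up 88% of the stretching of the two breaking bonds in the imaginary mode, and N7-N4 makes up 12% of the stretching of the two breaking bonds in the imaginary mode.

Next come the distances, one bond at a time. The intact ring has C5-N3 measuring 1.36 Å at the reactant end of the path, and the saddle point has C5-N3 measuring 1.78 Å at the transition state. The forecast of 2.08 Å for C5-N3 is 0.30 Å longer than the calculated value.

Across the ring, the optimised structures give N7-N4 measuring 1.33 Å at the reactant end of the path and N7-N4 measuring 2.19 Å at the transition state. The forecast of 1.95 Å for N7-N4 is 0.24 Å shorter than the calculated value.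

Distances alone leave open how much of each bond remains, so we need one more kind of number. By bond order is meant the Wiberg bond order in the IAO basis, by charge the IAO charge, at B3LYP-D3(BJ)/def2-SVP.

The bond order of N7-N4 at the transition state, 0.31, is smaller than that of C5-N3, 0.54. Beside these two bonds stand a C5-N2 bond order of 1.91 at the transition state and an N4-N3 bond order of 2.52.

Charges are worth reading atom by atom, from one end to the other. N7 goes from a charge of 0.15 e on N7 at the reactant end of the path to a charge of -0.18 e on N7 at the transition state. N3, which leaves in dinitrogen, goes from a charge of -0.21 e on N3 at the reactant end of the path to a charge of -0.05 e on N3 at the transition state.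

Now we can ask how far along the path the saddle point stands. C5-N3 has made 60% of its change in bond order, and N7-N4 has made 76% of its change in bond order. On average the two breaking bonds stand at 68% of their change in bond order. Along the path C5-N3 lags behind N7-N4. The forecast that C5-N3 would be the more stretched and that N7-N4 would lag does not hold. Along the path the bonds change in one stage. The blind forecast that the transition state would be central does not hold: the transition state is late.

That leaves the energies, and we should fix the convention for them. The level is ωB97M-V/def2-TZVP//B3LYP-D3(BJ)/def2-SVP in the gas phase and the energies are given in electronic energy, unless something else is named; a barrier is counted from the minimum at the reactant end of the path.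

Take the two ends of the path, before the climb between them. For the overall step the calculation has a reaction energy of 20.0 kcal/mol in electronic energy between the minima at the two ends of the path at ωB97M-V/def2-TZVP//B3LYP-D3(BJ)/def2-SVP in the gas phase.

A continuum medium can be brought in as well. Going from the gas phase to the SMD (solvation model based on density) continuum model of acetonitrile at B3LYP-D3(BJ)/def2-SVP, in electronic energy, raises the barrier, counted from the reactant at its lowest located minimum, by 1.6 kcal/mol. Going from the gas phase to the SMD (solvation model based on density) continuum model of toluene at B3LYP-D3(BJ)/def2-SVP, in electronic energy, raises the barrier, counted from the reactant at its lowest located minimum, by 1.3 kcal/mol.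

Finally, here is the height of the barrier itself, method by method. On the geometries optimised at B3LYP-D3(BJ)/def2-SVP, the saddle point's and those of the minima on both sides, the barrier in electronic energy above the minimum at the reactant end of the path in the gas phase comes to 38.7 kcal/mol at B3LYP-D3(BJ)/def2-SVP, 47.4 kcal/mol at M06-2X/6-31G(d), 45.1 kcal/mol at M06-2X/def2-TZVP, 46.0 kcal/mol at ωB97X-D/6-311+G(d,p) and 46.5 kcal/mol at ωB97M-V/def2-TZVP. The blind forecast of 46.0 kcal/mol for the barrier in electronic energy above the minimum at the reactant end of the path at ωB97M-V/def2-TZVP//B3LYP-D3(BJ)/def2-SVP in the gas phase lies 0.5 kcal/mol under the calculated value and counts as a hit.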